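The one bond that has to be made in `FC(F)(F)[C:2](/[CH:6]=[CH:8]\[CH:5]=[CH2:3])=[C:7]=[O:10]>>FC(F)(F)[C:2]1=[CH:6][CH:8]=[CH:5][CH2:3][C:7]1=[O:10]` is C7-C3. No bond breaks outright; the others shift in order. C2-C6 rises to a double bond, and C8-C5 rises to a double bond as well. C7-C2, C6-C8 and C5-C3 each drop to a single bond.

As drawn, from left to right, this step is a six-electron ring closure of a dienylketene to a cyclohexa-2,4-dienone.

The trifluoromethyl group sits on C2, right beside C7, which also carries O10. At the far end of the chain, C3 is a methylene end. The product as drawn holds a six-membered ring.

How close must the two ends come? The optimised transition state has C7-C3 measuring 2.22 Å at the transition state, against C7-C3 measuring 1.53 Å at the product end of the path.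

How much bonding stands between those atoms at that distance, and what has happened along the chain? To answer that, bond orders are Wiberg bond orders in the IAO basis and charges are IAO charges, at B3LYP-D3(BJ)/def2-SVP. The new bond shows C7-C3 with a bond order of 0.28 at the transition state, and C7-C3 has covered 27% of the way to its product bond order. The two links that end up double carry C2-C6 with a bond order of 1.22 and C8-C5 with a bond order of 1.24. The three links that end up single carry C7-C2 with a bond order of 1.41, C6-C8 with a bond order of 1.60 and C5-C3 with a bond order of 1.62.

What do the two ring-closing atoms carry in charge on the way there? The open chain has a charge of 0.47 e on C7 at the reactant end of the path and a charge of -0.29 e on C3. The saddle point has a charge of 0.41 e on C7 at the transition state and a charge of -0.32 e on C3.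

Where between reactant and product does this structure lie, and does anything intervene on the way? In the calculation, the saddle point is early, and the path runs in one stage.

How high is the climb to it? For the energies, barriers are counted from the reactant at its lowest located minimum; unless something else is named they are given in electronic energy with zero-point energy, in the gas phase, at ωB97M-V/def2-TZVP//B3LYP-D3(BJ)/def2-SVP. The climb comes out as a barrier in electronic energy with zero-point energy above the reactant at its lowest located minimum at ωB97M-V/def2-TZVP//B3LYP-D3(BJ)/def2-SVP in the gas phase that comes to 12.4 kcal/mol.

And where does the step end? The closed ring stands at the end of the path with a -26.0 kcal/mol reaction energy in electronic energy with zero-point energy between the separate, relaxed molecules of the two sides at ωB97M-V/def2-TZVP//B3LYP-D3(BJ)/def2-SVP in the gas phase.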